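`[H]/N=[C:2](N(C)N)\[N:9]=[C:1](\C)[NH2:3]`

Take the bonds C2-N3, C2-N9 and C1-N3: which of them have to be made and which broken in `[H]/N=[C:2](N(C)N)\[N:9]=[C:1](\C)[NH2:3]>>[H]/N=[C:2](/N(C)N)[NH2:3].C[C:1]#[N:9]`? Sorted by what happens to the bonds, this step stands with steps that start from one molecule, from a public data set, recomputed alike, in which likewise a carbon-nitrogen bond forms, two carbon-nitrogen bonds break and a carbon-nitrogen double bond becomes a triple bond. The sorting looks at the changing bonds and at which of them share an atom, at nothing beyond in the molecule; the members hold up to 9 non-hydrogen atoms.

Start with the reactant, a single open chain. What do you see at C2? It carries a double bond to an imine nitrogen with one hydrogen, a single bond to N9, and a single bond to a nitrogen that bears a methyl group and an amino group. Go along the chain from C2 and you reach N9, which bears no hydrogen and is joined to C1 by a double bond. And what sits on C1? A methyl group and N3, an amino nitrogen with two hydrogens. N3 and C2 stand three bonds apart. Now, what changes? At one carbon, C2-N3 forms and C2-N9 breaks; at the other, C1-N3 breaks and C1-N9 rises to a triple bond. At the saddle point the reacting atoms C1, C2, N3 and N9 form a ring of four atoms. What is new at the end? There are two separate molecules: C2 now bears N3 as an amino group, and C1 and N9 stand as the cyano group of acetonitrile.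

Both barriers are electronic energies in the gas phase, counted from the minimum at the reactant end of the path, on geometries from B3LYP-D3(BJ)/def2-SVP. From B3LYP/def2-SVP to B3LYP-D3(BJ)/def2-SVP this step's barrier goes from 79.9 kcal/mol to 78.7 kcal/mol: by -1.2 kcal/mol. That move has a median of -0.8 kcal/mol in its class (36 steps computed alike) and runs from -1.7 kcal/mol to -0.1 kcal/mol in eight of ten: this step lies inside that span. The class moves by -0.8 kcal/mol in the median, by less than its allowance; on a single step the median may help or not; the barrier at B3LYP-D3(BJ)/def2-SVP of a next step computed alike is estimated by its barrier at B3LYP/def2-SVP with the class's median added, give or take 0.9 kcal/mol: of the steps counted, eight of ten or more bear that out. With nothing added this step's barriers at B3LYP/def2-SVP and at B3LYP-D3(BJ)/def2-SVP lie 1.2 kcal/mol apart; adding the median gives 79.1 kcal/mol and leaves 0.4 kcal/mol: within the allowance. The 36 steps counted include this step.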